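At the reactant end of the path, before any bond has started to change, two separate molecules stand apart, and the drawn reaction names every atom that takes part: `C[N-:4][N+:1]#[C:2]C(F)(F)F.C[C:9]#[C:8]CO>>C[n:4]1[n:1][c:2](C(F)(F)F)[c:8](CO)[c:9]1C`. As drawn, from left to right, this step is a 1,3-dipolar cycloaddition of a nitrile imine to an alkyne.

What does the nitrile imine bring? `C[N-:4][N+:1]#[C:2]C(F)(F)F` is an open chain with three reacting atoms in a row: N4, N1 and C2. N4 carries a methyl group and a formal negative charge. N1 carries a formal positive charge and has no substituent of its own; it is joined to N4 on one side and, by a triple bond as drawn, to C2 on the other. C2 carries a trifluoromethyl group.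

What does the alkyne bring? `C[C:9]#[C:8]CO` has a substituent at each end of its triple bond, C8-C9. C9 carries a methyl group. C8 carries a methylene group, and that methylene group bears a hydroxyl group.

Which atoms meet? The two ends of the chain, C2 and N4, meet the two alkyne carbons. The drawn product pairs C2 with C8 and N4 with C9. Two bonds form, C2-C8 and N4-C9, and N1 gains no new neighbour.

What becomes of the bonds already present? C2-N1 and C8-C9 are both drawn as triple bonds in the reactants, and both are bonds of a ring in the product. N1-N4 joins the two nitrogens at both ends of the path. Each of these three atom pairs stays joined, and as drawn the step breaks no bond.

What stands at the product end? `C[n:4]1[n:1][c:2](C(F)(F)F)[c:8](CO)[c:9]1C` is a five-membered ring made of N4, N1, C2, C8 and C9, and it carries no formal charge. The methyl group stays on N4, the trifluoromethyl group on C2, the hydroxymethyl group on C8 and the other methyl group on C9. N1 stays free of substituents, and every ring carbon bears a group. The hydroxymethyl group stands between the trifluoromethyl group and the methyl group on C9, and the two methyl groups stand on neighbouring ring atoms.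

What joins these two ends? At the saddle point the reacting atoms N4, N1, C2, C8 and C9 form a ring of five atoms.

A bond's progress is the share made of its change in Wiberg bond order from end to end of the path; the energies, electronic, in the gas phase, at B3LYP-D3(BJ)/def2-SVP, count from the complex of the two partners.

10.1 kcal/mol is the barrier, -110.8 kcal/mol the reaction energy.

The saddle point has C2-C8 at 2.34 Å (bond order 0.21) and N4-C9 at 2.48 Å (bond order 0.17).

There the two forming bonds have come 15% of their way on the mean; in its class, 149 steps computed alike, the median is 15% and eight of ten lie between 13% and 17%: this step lies inside that span.

Cut in two at their median reaction energy, -107.9 kcal/mol, these steps part so: the more downhill half has its saddle points at a median of 14%, the other half at 16%: 2 points apart, the more downhill half the less far along, but step by step the tie is weak (a correlation of +0.44 between reaction energy and progress; under +0.50): in this class the two halves do not part clearly; this step is of the more downhill half.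

Beside two other classes computed alike, from the most downhill on, each with its median reaction energy and the median of how far the bonds have come at its saddle points: this step's own class, 149 steps: -107.9 kcal/mol, 15%; 434 steps of the kind a 1,3-dipolar cycloaddition of an azide to an alkene: -21.0 kcal/mol, 35%; 73 steps of the kind a 1,5-shift of an acyl group between the two oxygens of an enol ester of a 1,3-dicarbonyl compound: +0.3 kcal/mol, 50%.

On a next step of this step's class allow for 2 points to either side of the class's median: eight of ten or more of its steps lie within that.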